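The forecaster reasoned from one thing in `COCC(COC)=[S:3].C[C@@:2]1(C(F)(F)F)[O:1][O:5]1>>COCC(COC)=[S:3]=[O:1].C[C:2](C(F)(F)F)=[O:5]`: the oxygen-oxygen bond of that three-membered ring should be weak. It reasoned that the ring should open as O1 is delivered to S3.

Let us read the drawing carefully, so that we all have the same atoms in mind. As drawn, from left to right, this step is an oxidation of a thiocarbonyl compound at sulfur to a sulfine by a dioxirane. Partner A is `COCC(=[S:3])COC`, which bears S3, and partner B is `C[C:2]1(C(F)(F)F)[O:1][O:5]1`, which bears O1, C2 and O5. Partner A has S3 double-bonded to a carbon that carries two methoxymethyl arms. Partner B is a three-membered ring of O1, C2 and O5, and C2 also bears a methyl group and the trifluoromethyl group. On the board, S3-O1 forms, O1-O5 and O1-C2 break, and O5-C2 rises to a double bond. So O1 leaves the ring for sulfur, and O5 ends up as the ketone oxygen.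

Now back to the forecaster, who had only these drawings to go on. The forecaster reasoned that the sulfur of partner A should be a soft and very nucleophilic center. It reasoned that the trifluoromethyl group on C2 should make the ring strongly electrophilic. That pairing should keep the barrier low, and a weak pre-association of the partners should partly offset the distortion cost. The forecaster expected a strongly exothermic step from so nucleophilic a sulfur and so electrophilic a ring. An early transition state should go with that. The forecaster pictured a slightly perturbed dioxirane with the sulfur-oxygen bond still long. The forecaster expected the oxygen-oxygen bond to stretch markedly at that point. The bond from O1 to C2 should stay near its ring value and lengthen only slightly.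

Now we put the drawings aside and ask the calculation, beginning with the two separated partners. We write up the HOMO of partner A at -5.9 eV at B3LYP-D3(BJ)/def2-SVP and the LUMO of partner B at -1.4 eV at B3LYP-D3(BJ)/def2-SVP. The gap from the HOMO of partner B to the LUMO of partner A at B3LYP-D3(BJ)/def2-SVP, 6.2 eV, is larger than the gap from the HOMO of partner A to the LUMO of partner B at B3LYP-D3(BJ)/def2-SVP, 4.6 eV.

Next we bring the partners together at the saddle point, which carries a single imaginary frequency of 142i cm-1. What happens to the bond between the two ring oxygens? We write an O1-O5 distance of 1.51 Å at the reactant end of the path and, beside it, an O1-O5 distance of 1.70 Å at the transition state. The forecast of 1.85 Å for O1-O5 came out 0.15 Å too long, which counts as a hit.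

Then we take the other ring bond on O1, the one to carbon. Here we write an O1-C2 distance of 1.38 Å at the reactant end of the path and an O1-C2 distance of 1.38 Å at the transition state. The forecast of 1.46 Å for O1-C2 came out 0.08 Å too long, which counts as a hit.

What about the incoming sulfur? The saddle point has an S3-O1 distance of 2.47 Å, and we set beside it an S3-O1 distance of 1.52 Å at the product end of the path.

Distances alone leave open how far each bond has come, so we turn to bond orders. For the progress of each bond, the bond orders are of Wiberg's kind, in the IAO basis and the charges are IAO charges, at B3LYP-D3(BJ)/def2-SVP. Looking at the ring, the bond order of O1-O5 at the transition state, 0.70, is smaller than that of O1-C2, 0.93, and at the transition state, O1-C2 is less advanced than O1-O5. On the board we add an S3-O1 bond order of 0.24 at the transition state and an O5-C2 bond order of 0.99. S3-O1 has covered 19% of the way to its product bond order, and O1-O5 has covered 26% of the way to its product bond order. O1-C2 has covered 1% of the way to its product bond order. The three forming and breaking bonds have made 15% of their change in bond order on average. The blind forecast that the transition state would be early holds: this is an early transition state.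

Across the three bonds we also note a synchronicity of 0.53 at the transition state. The motion over the saddle point comes next. Of the stretching of the three forming and breaking bonds in the imaginary mode, S3-O1 makes up 68%, and of the stretching of the three forming and breaking bonds in the imaginary mode, O1-O5 makes up 32%. Of the stretching of the three forming and breaking bonds in the imaginary mode, O1-C2 makes up 0%.

Now the charges, atom by atom. On sulfur we set S3 with a charge of -0.08 e at the reactant end of the path beside S3 with a charge of 0.08 e at the transition state. The oxygen in transit gives O1 with a charge of -0.21 e at the reactant end of the path and O1 with a charge of -0.29 e at the transition state. The oxygen that stays on carbon gives O5 with a charge of -0.23 e at the reactant end of the path and O5 with a charge of -0.33 e at the transition state. The ring carbon gives C2 with a charge of 0.39 e at the reactant end of the path and C2 with a charge of 0.40 e at the transition state.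

That leaves the energy, the one question we have kept off the board so far. For what follows, the level is ωB97M-V/def2-TZVP//B3LYP-D3(BJ)/def2-SVP in the gas phase, the energies are given in electronic energy and a barrier is counted from the separated molecules, unless something else is named. The step as a whole comes with a -56.5 kcal/mol reaction energy between the separate, relaxed molecules of the two sides, in electronic energy at ωB97M-V/def2-TZVP//B3LYP-D3(BJ)/def2-SVP in the gas phase. The climb to the saddle point is a barrier that comes to 4.3 kcal/mol above the separated molecules, in electronic energy at ωB97M-V/def2-TZVP//B3LYP-D3(BJ)/def2-SVP in the gas phase. The blind forecast of 6.0 kcal/mol for the barrier in electronic energy above the separated molecules at ωB97M-V/def2-TZVP//B3LYP-D3(BJ)/def2-SVP in the gas phase came out 1.7 kcal/mol too high, which counts as a hit.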